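`C[N+:7](=[CH2:4])[CH2-:6].CN(C)[CH:9]=[CH2:8]`

How far along its path does the saddle point of this step lie, and where does that stand among steps of its kind?

Let us take it slowly, beginning with the ring of atoms in which the bonds change: C4, N7, C6, C9 and C8, five atoms that form a ring at the saddle point, with the exo shape, in the reaction `C[N+:7](=[CH2:4])[CH2-:6].CN(C)[CH:9]=[CH2:8]>>CN(C)[C@@H:9]1[CH2:6][N:7](C)[CH2:4][CH2:8]1`. As drawn, from left to right, this step is a 1,3-dipolar cycloaddition of an azomethine ylide to an alkene.

Now read the two partners atom by atom. The ylide is `C[N+:7](=[CH2:4])[CH2-:6]`. Its central atom, N7, carries a positive formal charge and one methyl group, and it is bonded to two methylene ends. C4 is drawn with a double bond to N7, and C6 is drawn with a single bond to N7 and a negative formal charge. The alkene is `CN(C)[CH:9]=[CH2:8]`. Its double bond joins C8, a methylene end with two hydrogens, to C9, which has one hydrogen and a dimethylamino group. Of the four reacting carbons, C9 alone carries a substituent outside the ring of reacting atoms. The methyl group on N7 stands next to C4 and C6, and the nitrogen of the dimethylamino group stands next to C9.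

Next, the changes in the bonds. Two new bonds form. C4-C8 closes between a methylene end of the ylide and the methylene end of the alkene. C6-C9 closes between the other methylene end of the ylide and the carbon that bears the dimethylamino group. C4-N7 drops to a single bond, and C8-C9 drops to a single bond. N7-C6 is drawn single on both sides.

All of this gives one molecule, `CN(C)[C@@H:9]1[CH2:6][N:7](C)[CH2:4][CH2:8]1`. Reading round its ring, N7 is bonded to C4, C4 to C8, C8 to C9, C9 to C6, and C6 back to N7. N7 keeps its methyl group. C4, C6 and C8 are now ring methylene groups. C9 keeps its hydrogen and its dimethylamino group, and it is drawn as a stereocentre. The product is a neutral molecule with two amine nitrogens.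

A bond's progress is the share made of its change in Wiberg bond order from end to end of the path; the energies, electronic, in the gas phase, at B3LYP-D3(BJ)/def2-SVP, count from the complex of the two partners. The step has a barrier of 8.6 kcal/mol and a reaction energy of -49.6 kcal/mol. At the saddle point C4-C8 measures 2.33 Å (bond order 0.32) and C6-C9 measures 2.58 Å (bond order 0.25). On the mean the two forming bonds have come 29% of their way at the saddle point; the 258 steps of its class computed alike show a median of 27%, eight of ten between 20% and 30%: this step lies at the upper edge of that span, within a point of its end. Cut in two at their median reaction energy, -43.0 kcal/mol, these steps stand so: the more downhill half has its saddle points at a median of 26%, the other half at 27%: within a point of each other: in this class the two halves do not part; this step is of the more downhill half. Beside two other classes computed alike, from the most downhill on, each with its median reaction energy and the median of how far the bonds have come at its saddle points: this step's own class, 258 steps: -43.0 kcal/mol, 27%; 94 steps of the kind a six-electron ring closure of a dienylketene to a cyclohexa-2,4-dienone: -28.2 kcal/mol, 28%; 284 steps of the kind a four-electron ring opening of a 1-azetine: -6.2 kcal/mol, 46%. On a next step of this step's class allow for 7 points to either side of the class's median: eight of ten or more of its steps lie within that. For steps of this kind the more reliable ωB97M-V/def2-TZVP puts the reaction energy about 9 kcal/mol lower than B3LYP-D3(BJ)/def2-SVP does, which would make it about -59 kcal/mol for this step. At ωB97M-V/def2-TZVP the median reaction energy for this step's class would be about -52 kcal/mol in place of -43.0 kcal/mol.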